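`Fc1cc(F)cc(/[CH:4]=[CH:1]/[CH2:9][O:6][C:3](C(Cl)(Cl)Cl)=[NH:2])c1`

Start with the groups on the reacting atoms, as drawn: a trichloromethyl group on C3 and a difluorophenyl ring on C4, in `Fc1cc(F)cc(/[CH:4]=[CH:1]/[CH2:9][O:6][C:3](C(Cl)(Cl)Cl)=[NH:2])c1>>Fc1cc(F)cc([C@@H:4]([NH:2][C:3](C(Cl)(Cl)Cl)=[O:6])[CH:1]=[CH2:9])c1`. As drawn, from left to right, this step is a [3,3]-sigmatropic rearrangement of an allylic imidate to an amide (the Overman type).

The reactant is an open chain. C3 is the imidate carbon, double-bonded to N2 and single-bonded to O6, with the trichloromethyl group as its third substituent. N2 bears one hydrogen. O6 is bonded to C9, a methylene carbon with two hydrogens. C9 is bonded to C1, and C1 is double-bonded to C4, an alkene drawn trans. C1 and C4 each bear one hydrogen. The ring is attached directly at C4, and its two fluorines both stand meta to that attachment.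

Of the drawn bonds, N2-C4 forms and O6-C9 breaks. C3-O6 rises to a double bond and N2-C3 drops to a single bond. In the carbon chain, C9-C1 rises to a double bond and C1-C4 drops to a single bond. In the calculation, the reacting atoms form a ring of six atoms at the saddle point, and that ring is a chair.

In the product, C4 is a stereocentre bearing the amide nitrogen N2, the ring, a hydrogen and a vinyl group with C9 as its methylene end. C3 is now an amide carbonyl carbon, with O6 as its oxygen.

On geometries from B3LYP-D3(BJ)/def2-SVP throughout: electronic energies in the gas phase, with barriers from the reactant at its lowest located minimum. -5.1 kcal/mol: by so much this step's barrier moves from B3LYP/def2-SVP, 35.5 kcal/mol, to B3LYP-D3(BJ)/def2-SVP, 30.4 kcal/mol. Its class, 211 steps computed alike, has a median of -3.6 kcal/mol for that change, with eight of ten from -6.0 kcal/mol to -2.0 kcal/mol: this step lies inside that span. For a next step of this class computed alike, add the class's median to its barrier at B3LYP/def2-SVP and allow 2.4 kcal/mol either way for the barrier at B3LYP-D3(BJ)/def2-SVP: eight of ten or more of the counted steps lay inside. Left as it stands, this step's 35.5 kcal/mol at B3LYP/def2-SVP lies 5.1 kcal/mol from its barrier at B3LYP-D3(BJ)/def2-SVP; the class's median added gives a sum of 31.9 kcal/mol, 1.5 kcal/mol away: within the allowance. This step belongs to the 211 steps counted.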